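`[H]/N=[CH:5]\[C:4](=C)[CH:6]=[O:7]`

The bond C5-O7 has to form and the bond C4-C5 has to break in `[H]/N=[CH:5]\[C:4](=C)[CH:6]=[O:7]>>[H]/N=[CH:5]\[O:7][CH:6]=[C:4]=C`. The bonds that change in this step: a carbon-oxygen bond forms, a carbon-carbon bond breaks, a carbon-carbon single bond becomes a double bond and a carbon-oxygen double bond becomes a single bond; the members of its class, steps that start from one molecule, drawn from two public data sets and recomputed here, share this pattern. The class takes in which changing bonds share an atom and leaves out all else in a structure; in size the members go up to 10 non-hydrogen atoms. The reactant is an open-chain aldehyde of six non-hydrogen atoms, and no atom in it bears a formal charge. Its branching carbon C4 has three carbon neighbours and no hydrogen: a terminal methylene carbon joined by a double bond, the formyl carbon C6 and the imine carbon C5. C5 bears one hydrogen and a double bond to a nitrogen that bears one hydrogen. C6 bears one hydrogen and the carbonyl oxygen O7. C5 and O7 stand three bonds apart in the reactant, linked through C4 and C6. At the saddle point the reacting atoms C4, C5, O7 and C6 form a ring of four atoms. C4-C6 rises to a double bond and C6-O7 drops to a single bond. The product is an allene: C4 now bears two double bonds, to C6 and to the methylene carbon, and O7 bridges C5 and C6 through two single bonds. The two barriers told here count from the minimum at the reactant end of the path; in this class one molecule passes through the saddle point; all at B3LYP-D3(BJ)/def2-SVP, geometries and harmonic frequencies too, as an ideal gas at 298.15 K and 1 atm. Zero-point energy, thermal enthalpy and entropy all change on the way up; the first two changes, and minus the temperature times the third, make the electronic barrier a free energy of activation. In free energy the barrier of this step reads 70.6 kcal/mol, in electronic energy 72.0 kcal/mol: they differ by the correction, -1.4 kcal/mol. In the 244 steps counted for this class the median correction is -1.8 kcal/mol, four in five from -3.2 kcal/mol to -0.4 kcal/mol; this step's correction lies inside that range. For a further step of the class: its electronic barrier less 1.8 kcal/mol, margin 1.4 kcal/mol: enough in at least four of five counted steps. Here: 70.2 kcal/mol with the median correction, 70.6 kcal/mol by the calculation: 0.4 kcal/mol apart, inside the margin.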